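In `COC(=O)[N-:4][N+:3](C)=[CH2:7].Cl[C:6]#[CH:8]>>COC(=O)[N:4]1[N:3](C)[CH2:7][CH:8]=[C:6]1Cl` the bonds to be made are C7-C8 and N4-C6. The step drawn here, read from left to right, is a 1,3-dipolar cycloaddition of an azomethine imine to an alkyne. The azomethine imine `[CH2:7]=[N+:3](C)[N-:4]C(=O)OC` is a chain of three atoms: C7, a methylene end, is double-bonded to N3, and N3 is single-bonded to N4. N3 carries a formal positive charge and a methyl group, while N4 carries a formal negative charge and a methoxycarbonyl group. The alkyne `[CH:8]#[C:6]Cl` has a triple bond between C6 and C8, with chlorine on C6 and hydrogen on C8. As the new bonds form, C7-N3 drops to a single bond and C8-C6 drops to a double bond. The product `COC(=O)[N:4]1[C:6](Cl)=[CH:8][CH2:7][N:3]1C` contains a new five-membered ring of N4, N3, C7, C8 and C6, and N3 and N4 bear no formal charge in it. In this ring C6 bears chlorine and is bonded to N4, C8 bears hydrogen, and C7 is a methylene group bonded to N3 and C8. Barriers from the separated molecules, in electronic energy, in the gas phase, on geometries optimised at B3LYP-D3(BJ)/def2-SVP. Between B3LYP/def2-SVP and B3LYP-D3(BJ)/def2-SVP this step's barrier moves by -6.8 kcal/mol: from 9.9 kcal/mol to 3.1 kcal/mol. Of its class 54 steps are computed alike: for them that move has a median of -7.6 kcal/mol, and eight of ten lie between -9.3 kcal/mol and -6.8 kcal/mol: this step lies at the upper edge of that span. Take the barrier at B3LYP/def2-SVP of a next step computed alike and add the median of its class; the barrier at B3LYP-D3(BJ)/def2-SVP should lie within 1.7 kcal/mol of that: in the class itself that held for eight of ten or more of the steps. Left as it stands, this step's 9.9 kcal/mol at B3LYP/def2-SVP lies 6.8 kcal/mol from its barrier at B3LYP-D3(BJ)/def2-SVP; the sum with the median, 2.3 kcal/mol, is 0.8 kcal/mol off, within the allowance. This step is itself among the 54 steps counted.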